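`O=[C:8]=[C:1](F)F.FC(F)(F)[C:2]#[C:3]C1CCC1`

Which quantity at the transition state changes from member to member along with the barrier, in six additions that differ only in the group on C3? The answer starts from the drawn reaction, here for the cyclobutyl member: `O=[C:8]=[C:1](F)F.FC(F)(F)[C:2]#[C:3]C1CCC1>>O=[C:8]1[C:1](F)(F)[C:3](C2CCC2)=[C:2]1C(F)(F)F`.

All six members share one partner, `O=[C:8]=[C:1](F)F`, in which C8 carries the oxygen and C1 carries two fluorines. The other partner is an alkyne with a trifluoromethyl group on C2 and the varied group on C3. Two bonds form: C1-C3 and C8-C2. C1-C8 drops to a single bond, and C2-C3 drops to a double bond. Each product, such as `O=[C:8]1[C:2](C(F)(F)F)=[C:3](C2CCC2)[C:1]1(F)F`, holds a new four-membered ring with a carbonyl group, a ring double bond and a carbon with two fluorines. In that ring C1 is bonded to C8, C3 and both fluorines. C8 keeps its oxygen and is bonded to C1 and C2. C2 and C3 are the two carbons of the ring double bond.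

What differs sits on C3 alone, the alkyne carbon that receives C1. C2, which receives C8, bears the trifluoromethyl group in every member. Read from the drawn structures, the six fall into two groups. Four carry groups of carbon and hydrogen alone: cyclobutyl `FC(F)(F)[C:2]#[C:3]C1CCC1`, isobutyl `CC(C)C[C:3]#[C:2]C(F)(F)F`, propyl `CCC[C:3]#[C:2]C(F)(F)F` and ethyl `CC[C:3]#[C:2]C(F)(F)F`. In the cyclobutyl member a ring carbon is bonded to C3. The other three have a methylene group on C3, and the isobutyl group branches at the second carbon out from C3. The remaining two carry other elements near the alkyne: difluoromethyl `FC(F)[C:3]#[C:2]C(F)(F)F` has two fluorines on the carbon bonded to C3, and cyanomethyl `N#CC[C:3]#[C:2]C(F)(F)F` has a cyano group on the methylene bonded to C3.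

How high is the barrier for each member, and where do the two drawn groups stand? Here the level is ωB97M-V/def2-TZVP//B3LYP-D3(BJ)/def2-SVP in the gas phase, energies are told in electronic energy and a barrier is measured from the complex of the two partners, save where something else is named. The calculation ranks the members in rising order of the barrier in electronic energy above the complex of the two partners at ωB97M-V/def2-TZVP//B3LYP-D3(BJ)/def2-SVP in the gas phase: the cyclobutyl member, 11.0 kcal/mol, and the isobutyl member, 11.3 kcal/mol, and the ethyl member, 11.6 kcal/mol, and the propyl member, 11.6 kcal/mol, about the same; the cyanomethyl member, 16.4 kcal/mol, and the difluoromethyl member, 16.5 kcal/mol, about the same. Across the series the computed spread is a range of 5.5 kcal/mol between the lowest and the highest value of the barrier in electronic energy above the complex of the two partners at ωB97M-V/def2-TZVP//B3LYP-D3(BJ)/def2-SVP in the gas phase in the series.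

What else changes from member to member? The quantities from here on rest on one convention: bond orders are Wiberg bond orders in the IAO basis and charges are IAO charges, at B3LYP-D3(BJ)/def2-SVP. How far have the two new bonds come at the top of the barrier? The transition state is early in all six members. Among the groups of carbon and hydrogen alone, C1-C3 at the transition state of the cyclobutyl member, 2.86 Å, is longer than C8-C2, 2.00 Å. Among the two groups with other elements, C1-C3 at the transition state of the difluoromethyl member, 2.83 Å, is longer than C8-C2, 1.98 Å.

What of the energy between the two ends of the path? For the cyclobutyl member the calculation gives a reaction energy of -70.6 kcal/mol in electronic energy between the minima at the two ends of the path at ωB97M-V/def2-TZVP//B3LYP-D3(BJ)/def2-SVP in the gas phase for the cyclobutyl member. For the difluoromethyl member the path ends with a reaction energy of -69.9 kcal/mol in electronic energy between the minima at the two ends of the path at ωB97M-V/def2-TZVP//B3LYP-D3(BJ)/def2-SVP in the gas phase for the difluoromethyl member.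

Next come the charges, one atom at a time. C3 is the atom that bears the varied group. In rising order of the charge on C3 at the transition state: the difluoromethyl member, 0.04 e; the cyanomethyl member, 0.09 e, and the cyclobutyl member, 0.11 e, and the ethyl member, 0.11 e, and the isobutyl member, 0.11 e, and the propyl member, 0.11 e, about the same.

Now C2, the atom that receives C8. The optimised structures have C2 with a charge of -0.11 e at the transition state of the cyclobutyl member and C2 with a charge of -0.11 e at the transition state of the isobutyl member. Beside these stand C2 with a charge of -0.06 e at the transition state of the difluoromethyl member and C2 with a charge of -0.11 e at the transition state of the propyl member. The series also holds C2 with a charge of -0.08 e at the transition state of the cyanomethyl member and C2 with a charge of -0.11 e at the transition state of the ethyl member. Does the charge on C2 go along with the barrier here? Among the six members, in every pair that differs in both, the lower barrier in electronic energy above the complex of the two partners at ωB97M-V/def2-TZVP//B3LYP-D3(BJ)/def2-SVP in the gas phase goes with the more negative charge on C2 at the transition state.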